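`FC(F)(F)[C:3]([CH:4]=[CH2:7])=[CH2:1].FC(F)[CH:9]=[O:2]`

Six atoms make up the ring in which the bonds change: C1, C3, C4 and C7 of the diene `FC(F)(F)[C:3]([CH:4]=[CH2:7])=[CH2:1]`, and C9 and O2 of the dienophile `FC(F)[CH:9]=[O:2]`. The diene carries its trifluoromethyl group on C3, one of its two inner carbons, and its two ends, C1 and C7, are both methylene carbons. The dienophile offers one carbon and one oxygen, and C9 bears the difluoromethyl group. Each end of the diene can meet either atom of the dienophile, and that opens a fork.

One connection is drawn as `FC(F)(F)[C:3]([CH:4]=[CH2:7])=[CH2:1].FC(F)[CH:9]=[O:2]>>FC(F)[C@@H:9]1[CH2:7][CH:4]=[C:3](C(F)(F)F)[CH2:1][O:2]1`. Here C7-C9 forms and C1-O2 forms, and the oxygen ends up on the methylene carbon next to the carbon bearing the trifluoromethyl group. This connection goes by the name para. The other connection is drawn as `FC(F)(F)[C:3]([CH:4]=[CH2:7])=[CH2:1].FC(F)[CH:9]=[O:2]>>FC(F)[C@H:9]1[CH2:1][C:3](C(F)(F)F)=[CH:4][CH2:7][O:2]1`. Here C1-C9 forms and C7-O2 forms, and C9 ends up on the methylene carbon next to the carbon bearing the trifluoromethyl group. This connection goes by the name meta. In either product the new ring holds five carbons and one oxygen. In either case C9-O2 drops to a single bond, C1-C3 and C4-C7 drop to single bonds, and C3-C4 rises to a double bond. Each connection also comes in two shapes, exo and endo, named by the position of the difluoromethyl group, and the four paths are exo para, exo meta, endo meta and endo para.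

The fork leaves open questions. How far have the new bonds come at each transition state? How high is each barrier? Do the para and the meta connection differ in barrier, and do the exo and the endo shape?

By bond order is meant the Wiberg bond order in the IAO basis, at B3LYP-D3(BJ)/def2-SVP. Take the exo para path. Its optimised structure has lengths of 2.10 Å for C7-C9 and 2.03 Å for C1-O2 at the transition state of the exo para path. Along the two new bonds, C7-C9 has covered 42% of the way to its product bond order, and C1-O2 has covered 35% of the way to its product bond order. Energies are given in electronic energy at ωB97M-V/def2-TZVP//B3LYP-D3(BJ)/def2-SVP in the gas phase and a barrier is counted from the separated molecules, unless something else is named. For this connection and shape the calculation gives a barrier on the exo para path of 18.9 kcal/mol in electronic energy above the separated molecules at ωB97M-V/def2-TZVP//B3LYP-D3(BJ)/def2-SVP in the gas phase.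

The exo meta path pairs the atoms the other way round, with C1 joining C9 and C7 joining O2. Its saddle point shows lengths of 2.09 Å for C1-C9 and 2.07 Å for C7-O2 at the transition state of the exo meta path. Here C1-C9 has covered 43% of the way to its product bond order, and C7-O2 has covered 33% of the way to its product bond order. This path has a barrier on the exo meta path of 19.8 kcal/mol in electronic energy above the separated molecules at ωB97M-V/def2-TZVP//B3LYP-D3(BJ)/def2-SVP in the gas phase.

The endo meta path keeps these two new bonds and takes the other shape. Its transition state has lengths of 2.05 Å for C1-C9 and 2.06 Å for C7-O2 at the transition state of the endo meta path. In bond order, C1-C9 has covered 45% of the way to its product bond order, and C7-O2 has covered 34% of the way to its product bond order. This path comes to a barrier on the endo meta path of 20.1 kcal/mol in electronic energy above the separated molecules at ωB97M-V/def2-TZVP//B3LYP-D3(BJ)/def2-SVP in the gas phase.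

The endo para path returns to the pairing of C7 with C9 and of C1 with O2. In its optimised structure the calculation finds lengths of 2.05 Å for C7-C9 and 2.04 Å for C1-O2 at the transition state of the endo para path. Along these bonds, C7-C9 has covered 44% of the way to its product bond order, and C1-O2 has covered 35% of the way to its product bond order. The path shows a barrier on the endo para path of 18.4 kcal/mol in electronic energy above the separated molecules at ωB97M-V/def2-TZVP//B3LYP-D3(BJ)/def2-SVP in the gas phase.

Does the shape separate the two para paths? The barrier in electronic energy above the separated molecules at ωB97M-V/def2-TZVP//B3LYP-D3(BJ)/def2-SVP in the gas phase of the endo para path and that of the exo para path lie 0.5 kcal/mol apart, which counts as about the same. The endo para path and the exo para path lie too close to name a winner. The four paths span a range of 1.7 kcal/mol between the lowest and the highest value of the barrier in electronic energy above the separated molecules at ωB97M-V/def2-TZVP//B3LYP-D3(BJ)/def2-SVP in the gas phase in the series.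

How do the two meta shapes stand to each other? The barrier in electronic energy above the separated molecules at ωB97M-V/def2-TZVP//B3LYP-D3(BJ)/def2-SVP in the gas phase on the exo meta path, 19.8 kcal/mol, and that on the endo meta path, 20.1 kcal/mol, are about the same. And across the two connections? The barrier in electronic energy above the separated molecules at ωB97M-V/def2-TZVP//B3LYP-D3(BJ)/def2-SVP in the gas phase on the endo meta path, 20.1 kcal/mol, is higher than that on the exo para path, 18.9 kcal/mol. For the exo shape of the meta connection, from the exo meta path to the endo para path the barrier in electronic energy above the separated molecules at ωB97M-V/def2-TZVP//B3LYP-D3(BJ)/def2-SVP in the gas phase goes down by 1.4 kcal/mol, from 19.8 kcal/mol to 18.4 kcal/mol. For its endo shape, from the endo meta path to the endo para path the barrier in electronic energy above the separated molecules at ωB97M-V/def2-TZVP//B3LYP-D3(BJ)/def2-SVP in the gas phase goes down by 1.7 kcal/mol, from 20.1 kcal/mol to 18.4 kcal/mol.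

Where on the way to the product do the saddle points stand? The transition state is early in all four paths.

The rings at the end of the fork are `FC(F)[C@@H]1CC=C(C(F)(F)F)CO1` for para and `FC(F)[C@H]1CC(C(F)(F)F)=CCO1` for meta. How much energy does each path release in forming its ring? In rising order of the reaction energy in electronic energy between the separate, relaxed molecules of the two sides at ωB97M-V/def2-TZVP//B3LYP-D3(BJ)/def2-SVP in the gas phase: the endo meta path, -36.6 kcal/mol, and the exo meta path, -36.6 kcal/mol, and the endo para path, -35.8 kcal/mol, and the exo para path, -35.8 kcal/mol, about the same.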